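Two groups flank the reacting atoms of the reactant `CC(=O)[N:9]=[S@:5](c1ccc(Cl)cc1)[CH2:1][C:8](C)=[CH2:6]`: an acetyl group stands on N9 and a para-chlorophenyl ring on S5. The product side of the step is `CC(=O)[N:9]([CH2:6][C:8](C)=[CH2:1])[S:5]c1ccc(Cl)cc1`. As drawn, from left to right, this step is a [2,3] rearrangement of an allyl sulfilimine to an N-allyl sulfenamide.

In the reactant, S5 carries three groups: the para-chlorophenyl ring, the methylene carbon C1, and N9, to which it is drawn with a double bond. The stereo mark in the drawing gives S5 a defined configuration. C1 links S5 to C8. C8 bears a methyl group and is drawn with a double bond to the methylene end C6. C1 and C6 each carry two hydrogens. N9 has two partners in the reactant, S5 and the carbonyl carbon of the acetyl group.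

On the product side, C6-N9 forms: this new bond joins the methylene carbon C6 to the nitrogen. C1-S5 breaks, and C1 has no bond to sulfur in the product. C8-C1 rises to a double bond, and C1 is the methylene end of the product. C6-C8 drops to a single bond, and C6 stands between N9 and C8. The sulfur-nitrogen bond is drawn as a single bond in the product. N9 has three partners there: S5, C6 and the carbonyl carbon of the acetyl group. It carries no hydrogen. S5 has two partners, N9 and the para-chlorophenyl ring, and the drawing of the product has no stereo mark at sulfur.

The energies are electronic, in the gas phase; a reaction energy is the difference between the reactant and the product, each at its lowest located minimum; the geometries come from B3LYP-D3(BJ)/def2-SVP and stay the same at both levels. From M06-2X/def2-TZVP to ωB97M-V/def2-TZVP this step's reaction energy goes from -25.2 kcal/mol to -23.7 kcal/mol; the shift is +1.5 kcal/mol. Within the class, over 70 counted steps, shifts run from +0.4 kcal/mol to +1.8 kcal/mol in eight cases of ten, with a median of +1.2 kcal/mol; among those counted, this step lies inside that span. As to a further step of the class, the reaction energy at ωB97M-V/def2-TZVP is estimated as the one at M06-2X/def2-TZVP plus 1.2 kcal/mol, give or take 0.8 kcal/mol (how far that span reaches from its median); the margin is on the shift between the two levels alone, not on how accurate either level is; the margin, 0.8 kcal/mol, is more than half of the median's 1.2 kcal/mol: the rule tells which way the reaction energy shifts rather than by how much. This step by the rule: -25.2 kcal/mol plus 1.2 kcal/mol comes to -24.0 kcal/mol; the value computed at ωB97M-V/def2-TZVP is -23.7 kcal/mol, 0.3 kcal/mol away, inside the margin; the rule aside, 1.5 kcal/mol separates the value at M06-2X/def2-TZVP from the value at ωB97M-V/def2-TZVP.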